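Every bond stays in place on both sides of this step, and the end is drawn just as the start is. A student asks: what does it cost to carry the pyrazole ring past the bicyclic lactam? Here is the molecule: `[nH]1c(=O)c[cH:7][c:9]2c1cc[cH:1][c:5]2-[n:6]1[c:3]([CH:2]2CC2)c(c[n:4]1)C(N)=O`. The energies and coordinates were computed with a neural network potential named OrbMol v2. The moving part is N6-C5, which joins a pyrazole nitrogen to a carbon of the lactam's benzene ring. The step is the passage of two joined aromatic rings through one plane. Next to the axis, C9 belongs to a fused ring, C1 bears a hydrogen, C3 bears a branched alkyl carbon and N4 is bare. In the flat form C3 lines up with C1, and N4 with C9. The passage with C3 facing C9 was not computed.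

The forecaster judged this passage the forgiving one, for it paired large with small: cyclopropyl went past H1, and the lone pair of N4 went past H7, a contact thought almost free and perhaps mildly attractive. The other passage, the forecaster reasoned, drove cyclopropyl into the pocket around H7 and cost much more. The main price therefore lay in cyclopropyl against H1, with the cyclopropyl turning to aim H2 at H1 and present its slimmest edge. Those hydrogens were still expected to collide, though the outward splay of substituents on the pyrazole and in-plane bending at N6 and C5 offered relief. Some conjugation regained at the flat point was thought to trim the cost further, leaving a middling barrier. At the start, the forecaster held the rings far from coplanar through cyclopropyl and H7, while weak conjugation and the slim N4 allowed a modest departure from perpendicular.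

Now turn to what the calculation found. Barriers start from the starting minimum, as gas-phase electronic energy, except where stated. The turn costs an 11.3 kcal/mol barrier in electronic energy. The path was followed from a single initial conformer. For the barrier in electronic energy the forecast came to 12.5 kcal/mol, 1.2 kcal/mol too high. With thermal terms included, the figure becomes 12.4 kcal/mol as the free energy of activation at 298 K (Grimme's treatment of low modes). The potential was fitted to ωB97M-V with def2-TZVPD.

Next, follow the shape of the path. At the transition state the twist of one ring against the other comes to 5°; it is about 60° in the form it leaves and about 65° in the form it reaches. The guess of 72° for the twist at the start was about 12° too wide. The dihedral angle C3-N6-C5-C9 is 173° at the transition state. N6-C5 moves from 1.42 Å through 1.44 Å at the saddle point to 1.42 Å. In the form it leaves the angle C3-N6-C5 is 128°, at the saddle point 131°, in the form it reaches 127°. Where C3 passes C1, the nearest approach is H2···H1 at 2.18 Å. At the saddle point, where N4 meets C9, N4···H7 is down to 2.06 Å.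

Last, compare both ends. The end lies at 0.1 kcal/mol in electronic energy against the start, which counts as level. In free energy at 298 K, end minus start is 0.0 kcal/mol.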